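As drawn, `CC[C@:3]1(C(F)(F)F)[CH2:4][C:1](=O)[O:5]1` and `CC[C@@:3]1(C2CC2)[CH2:4][C:1](=O)[O:5]1` are both lactones with a four-membered ring. In each, the ring runs through C3, C4, C1 and O5, with a carbonyl oxygen on C1 and an ethyl group on C3. The one change is the second group on C3: a trifluoromethyl group in one member, a cyclopropyl group in the other. Which bonds does the reaction touch? C3-O5 and C4-C1 break, C4-C3 rises to a double bond, O5-C1 rises to a double bond, and an alkene and carbon dioxide come apart. The varied group sits on an atom that loses a bond.

What would one expect from the structures alone? The forecaster reasoned that C3 would take on cationic character as C3-O5 stretched. It thought that the bent bonds of a cyclopropyl group would ease that positive charge. It expected a trifluoromethyl group to penalize the same charge directly. The forecaster concluded that the cyclopropyl member would have the lower barrier, and it also guessed how wide the gap would be.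

Energies are given in electronic energy at ωB97M-V/def2-TZVP//B3LYP-D3(BJ)/def2-SVP in the gas phase, unless something else is named, and a barrier is counted from the reactant at its lowest located minimum. The blind forecast that the cyclopropyl member would have the lower barrier holds: the barrier in electronic energy above the reactant at its lowest located minimum at ωB97M-V/def2-TZVP//B3LYP-D3(BJ)/def2-SVP in the gas phase for the trifluoromethyl member, 44.6 kcal/mol, is higher than that for the cyclopropyl member, 35.6 kcal/mol. On the size of the gap, the blind forecast of 6.0 kcal/mol for the gap by which the cyclopropyl member would lie below the other, both barriers taken in electronic energy above the reactant at its lowest located minimum at ωB97M-V/def2-TZVP//B3LYP-D3(BJ)/def2-SVP in the gas phase, came out 3.0 kcal/mol too small. What does the change on C3 do to the barrier, member against member? The barrier in electronic energy above the reactant at its lowest located minimum at ωB97M-V/def2-TZVP//B3LYP-D3(BJ)/def2-SVP in the gas phase of the trifluoromethyl member lies 9.0 kcal/mol above that of the cyclopropyl member.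

A barrier is one number, and the saddle point behind it still has to be looked at. What has to be known is how far each bond has come. By bond order is meant the Wiberg bond order in the IAO basis, by charge the IAO charge, at B3LYP-D3(BJ)/def2-SVP. The varied group stands on C3, and the bond to ask about is C3-O5. For that bond, the share of its change in bond order that C3-O5 has made at the transition state of the trifluoromethyl member, 78%, is smaller than that at the transition state of the cyclopropyl member, 84%. And what of C4-C1? The share of its change in bond order that C4-C1 has made at the transition state of the trifluoromethyl member, 44%, is larger than that at the transition state of the cyclopropyl member, 32%. Inside each member, at the transition state of the trifluoromethyl member, C3-O5 is further along than C4-C1, and at the transition state of the cyclopropyl member, C4-C1 is less advanced than C3-O5. Where on the path does each saddle point stand? The transition state of the trifluoromethyl member is late, and the transition state of the cyclopropyl member is central.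

What sits on the reacting atoms? At C3, the charge on C3 at the transition state of the cyclopropyl member, 0.26 e, is more positive than that at the transition state of the trifluoromethyl member, 0.19 e. At O5, the charge on O5 at the transition state of the cyclopropyl member, -0.55 e, is more negative than that at the transition state of the trifluoromethyl member, -0.51 e. The other two ring atoms remain to be checked: the charge on C1 at the transition state of the cyclopropyl member, 0.56 e, is more negative than that at the transition state of the trifluoromethyl member, 0.59 e, and the charge on C4 at the transition state of the cyclopropyl member, -0.38 e, and that at the transition state of the trifluoromethyl member, -0.39 e, are about the same.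

Where does the step end? The reaction energy in electronic energy between the separate, relaxed molecules of the two sides at ωB97M-V/def2-TZVP//B3LYP-D3(BJ)/def2-SVP in the gas phase for the trifluoromethyl member, -8.3 kcal/mol, is lower than that for the cyclopropyl member, -3.9 kcal/mol.

Does the share of its change that C4-C1 has made go along with the barrier?

In this pair the lower barrier in electronic energy above the reactant at its lowest located minimum at ωB97M-V/def2-TZVP//B3LYP-D3(BJ)/def2-SVP in the gas phase goes with the smaller share of its change in bond order that C4-C1 has made at the transition state.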